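Bonds to make and break in `CC(=O)/[CH:1]=[N+:5](/C)[O-:8].FC(F)(F)[CH:4]=[CH2:2]>>CC(=O)[C@@H:1]1[N:5](C)[O:8][C@@H:4](C(F)(F)F)[CH2:2]1`: C1-C2 forms, O8-C4 forms, C1-N5 drops to a single bond, C2-C4 drops to a single bond, and none of the drawn bonds breaks outright.

The step drawn here, read from left to right, is a 1,3-dipolar cycloaddition of a nitrone to an alkene.

Now the partners, one at a time. The nitrone is `CC(=O)/[CH:1]=[N+:5](/C)[O-:8]`. Its reacting stretch is three atoms long, C1, N5 and O8 in a row. C1 carries one hydrogen and an acetyl group, joined through the carbonyl carbon, so a carbon-oxygen double bond stands right next to this reacting carbon. N5 is double-bonded to C1, carries a methyl group and has a formal positive charge. O8 is the terminal atom, singly bonded to N5, with a formal negative charge. N5-O8 is drawn as a single bond on both sides of the arrow, so the drawing shows no change there.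

The alkene is `FC(F)(F)[CH:4]=[CH2:2]`. Its two reacting atoms are C4 and C2, joined by the double bond. C4 carries one hydrogen and a trifluoromethyl group. C2 is the methylene end, with two hydrogens.

Next, pair up the ends. C1 meets the methylene end C2, and O8 meets C4. So the oxygen end of the nitrone lands on the alkene carbon with the trifluoromethyl group, and the carbon with the acetyl group lands on the methylene end.

The product is `CC(=O)[C@@H:1]1[N:5](C)[O:8][C@@H:4](C(F)(F)F)[CH2:2]1`, a neutral molecule with a five-membered ring. Going round it: C1, N5, O8, C4, C2, and back to C1. The nitrogen and the oxygen are neighbours in this ring, and the other three ring atoms are carbons. The formal charges on N5 and O8 are gone. N5 keeps its methyl group, C1 keeps its acetyl group and one hydrogen, and C4 keeps its trifluoromethyl group and one hydrogen. C2 is now a ring methylene between C1 and C4. C1 and C4 are both stereocentres, each drawn with a defined configuration.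

At the saddle point the reacting atoms form a ring of five atoms, and the shape of that transition state is endo, with the acetyl carbonyl group s-trans to the reacting C1-N5 double bond.

Counted from the complex of the two partners, the energies are electronic, at B3LYP-D3(BJ)/def2-SVP in the gas phase; how far a bond has come is measured by the share made of its change in Wiberg bond order from end to end of the path.

13.8 kcal/mol is the barrier, -23.3 kcal/mol the reaction energy.

The saddle point has C1-C2 at 2.12 Å (bond order 0.43) and O8-C4 at 2.07 Å (bond order 0.36).

On the mean the two forming bonds have come 40% of their way at the saddle point; the 415 steps of its class computed alike show a median of 39%, eight of ten between 30% and 42%: this step lies inside that span.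

Halved at the median of their reaction energies, -20.9 kcal/mol, these steps show a median of 37% at the saddle points of the more downhill half and of 41% in the other half: in this class the bonds have come less far at the saddle points of the more downhill steps; this step is of the more downhill half.

Beside two other classes computed alike, from the most downhill on, each with its median reaction energy and the median of how far the bonds have come at its saddle points: 166 steps of the kind an intramolecular Diels-Alder reaction: -36.3 kcal/mol, 35%; this step's own class, 415 steps: -20.9 kcal/mol, 39%; 210 steps of the kind a Diels-Alder reaction of an azine with an alkene: -7.0 kcal/mol, 42%.

On a next step of this step's class allow for 9 points to either side of the class's median: eight of ten or more of its steps lie within that; less far the more downhill that next step is. At the more reliable ωB97M-V/def2-TZVP the median reaction energy for the Diels-Alder reaction of an azine with an alkene would be about -13 kcal/mol in place of -7.0 kcal/mol.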